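The step in front of me is `CC/[N:8]=[C:2](\C)[N:3](C)[C:6](=O)COC(C)=O>>CC[N:8](/[C:2](C)=[N:3]/C)[C:6](=O)COC(C)=O`. The forecaster pictured C6 bridging both nitrogens at the saddle point. As drawn, from left to right, this step is a 1,3-shift of an acyl group between the two nitrogens of an amidine.

I read the drawing slowly. C2 carries a methyl group and joins both nitrogens. N8 carries the ethyl group and N3 the methyl group. The acyl group starts on N3, with C6 as its carbonyl carbon. So C6-N8 forms and C6-N3 breaks. N3-C2 rises to a double bond and C2-N8 drops to a single bond. No proton moves. I commit to that bookkeeping.

Now I follow the reasoning from the structures alone. The forecaster reasoned that the two nitrogens differed only in ethyl versus methyl. It concluded that reactant and product should be nearly equal in energy. The forecaster inferred that the saddle point should then be nearly symmetric, with C6 roughly equidistant from N3 and N8. The forecaster expected both partial bonds to be stretched past a normal amide bond and to stop short of full separation. It expected the breaking bond C6-N3 to be slightly longer than the forming bond C6-N8. The forecaster concluded that the transition state would be central. The forecaster argued that the bridge would cost energy. It argued that the loss of amide conjugation would cost energy too, and that twisting the amidine would add to the bill. It judged those costs to set the barrier.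

I turn to the calculation now, one item at a time. I begin with the bond that breaks. The calculation has C6-N3 measuring 1.39 Å at the reactant end of the path. The optimised structure of the saddle has C6-N3 measuring 1.73 Å at the transition state. The forecast of 1.92 Å for C6-N3 is 0.19 Å longer than the calculated value.

I go on to the bond that forms. The path ends with C6-N8 measuring 1.38 Å at the product end of the path. Set against that stands C6-N8 measuring 1.63 Å at the transition state. The forecast of 1.88 Å for C6-N8 is 0.25 Å longer than the calculated value.

I need one convention for the next question. By bond order is meant the Wiberg bond order in the IAO basis, by charge the IAO charge, at B3LYP-D3(BJ)/def2-SVP. How far have the two bonds travelled? The computed structure carries C6-N8 with a bond order of 0.68 at the transition state and C6-N3 with a bond order of 0.57. The amidine core shows N3-C2 with a bond order of 1.44 and C2-N8 with a bond order of 1.38. C6-N8 has covered 57% of the way to its product bond order. C6-N3 has covered 50% of the way to its product bond order. The two forming and breaking bonds have made 54% of their change in bond order on average. I also note a synchronicity of 0.93 at the transition state.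

Where does the saddle point sit on the path? The blind forecast that the transition state would be central holds: the saddle point is central. The path has a single stage.

Energy is the last question. The level is B3LYP-D3(BJ)/def2-TZVP//B3LYP-D3(BJ)/def2-SVP in the gas phase and the energies are given in electronic energy, unless something else is named; a barrier is counted from the reactant at its lowest located minimum. Between the two ends I read a reaction energy of -0.4 kcal/mol in electronic energy between the separate, relaxed molecules of the two sides at B3LYP-D3(BJ)/def2-TZVP//B3LYP-D3(BJ)/def2-SVP in the gas phase. For the climb, the calculation gives a barrier in electronic energy above the reactant at its lowest located minimum at B3LYP-D3(BJ)/def2-TZVP//B3LYP-D3(BJ)/def2-SVP in the gas phase that comes to 27.7 kcal/mol. The blind forecast of 29.0 kcal/mol for the barrier in electronic energy above the reactant at its lowest located minimum at B3LYP-D3(BJ)/def2-TZVP//B3LYP-D3(BJ)/def2-SVP in the gas phase lies 1.3 kcal/mol over the calculated value and counts as a hit.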